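In `C[C:8]1(C)[CH:1]=[CH:9][C:4](=O)[CH2:7][CH2:6]1`, a six-membered ring, two methyl groups sit on one ring carbon, and the carbonyl carbon stands opposite it in the ring. C8 bears the two methyl groups and C4 bears the carbonyl oxygen. C1 and C6 are the neighbours of C8, and C9 and C7 are the neighbours of C4. C1 and C9 share the ring's double bond and carry one hydrogen each, while C6 and C7 are methylene groups bonded to each other. One way round the ring, C8 reaches C4 through the double bond; the other way, it reaches C4 through the two methylene groups. The reaction as drawn is `C[C:8]1(C)[CH:1]=[CH:9][C:4](=O)[CH2:7][CH2:6]1>>C[C:8](C)=[CH:1][CH:9]=[C:4]=O.[CH2:7]=[CH2:6]`. C8-C6 breaks and C7-C4 breaks. These are the two bonds that are lost, and the ring falls into two molecules. C6 and C7 leave as ethene, in which C6-C7 rises to a double bond. In the other molecule, C8-C1 rises to a double bond, C1-C9 drops to a single bond and C4-C9 rises to a double bond, so C4 ends with two double bonds, one to oxygen and one to C9. No hydrogen atom moves, and no link appears between atoms that were apart. At the transition state the reacting atoms C8, C1, C9, C4, C7 and C6 form a ring of six atoms.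

For the energies, the level is B3LYP-D3(BJ)/def2-SVP in the gas phase and the energies are given in electronic energy, unless something else is named; a barrier is counted from the minimum at the reactant end of the path. For the bonds, the bond orders are of Wiberg's kind, in the IAO basis and the charges are IAO charges. The two bonds to watch along the path are C8-C6 and C7-C4. In the calculation, 50% into the stretch of the path in which the bonds change, the electronic energy at B3LYP-D3(BJ)/def2-SVP in the gas phase stands at 65.7 kcal/mol above the minimum at the reactant end of the path; C8-C6 is 2.22 Å long (bond order 0.46), C7-C4 is 2.05 Å long (0.51). Where does the transition state lie? The transition state comes at 61% of the stretch of the path in which the bonds change. How far have the bond changes come there? Judged by how far the bond changes have come at the transition state, 68% on average (under 40% early, over 60% late), the transition state is late; the per cent of the stretch says where it lies on the way, which is another measure. How high is the transition state? The calculation finds a barrier in electronic energy above the minimum at the reactant end of the path at B3LYP-D3(BJ)/def2-SVP in the gas phase that comes to 68.0 kcal/mol. Beside it stands a barrier in electronic energy above the minimum at the reactant end of the path at ωB97M-V/def2-TZVP//B3LYP-D3(BJ)/def2-SVP in the gas phase that comes to 75.3 kcal/mol. In the calculation, the path runs in one stage. The same two bonds, C8-C6 and C7-C4, are the ones to read on the far side of the saddle point, where 96% into the stretch of the path in which the bonds change, the electronic energy at B3LYP-D3(BJ)/def2-SVP in the gas phase stands at 58.9 kcal/mol above the minimum at the reactant end of the path; C8-C6 is 2.61 Å long (bond order 0.06), C7-C4 is 2.54 Å long (0.07). At 96% of that stretch the path is not yet at its end: the energy there lies 10.7 kcal/mol above the minimum at the product end of the path. The whole step has a reaction energy in electronic energy between the minima at the two ends of the path at B3LYP-D3(BJ)/def2-SVP in the gas phase that comes to 48.2 kcal/mol.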